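`Cc1ccc([N:7]=[N+:2]=[N-:5])cc1.C/[CH:3]=[CH:9]/C=O`

Which bonds have to be made, and which have to change, among N7, N2, N5, C3 and C9 can be read from the reaction as drawn, `Cc1ccc([N:7]=[N+:2]=[N-:5])cc1.C/[CH:3]=[CH:9]/C=O>>Cc1ccc([N:7]2[N:2]=[N:5][C@@H:9](C=O)[C@@H:3]2C)cc1`. As drawn, from left to right, this step is a 1,3-dipolar cycloaddition of an azide to an alkene. The azide `Cc1ccc([N:7]=[N+:2]=[N-:5])cc1` is a chain of three nitrogen atoms, N7, N2 and N5, attached through N7 to a benzene ring; that ring carries a methyl group at the position opposite the nitrogen. As drawn, N2 bears a formal positive charge and N5 a formal negative charge. The alkene `C/[CH:3]=[CH:9]/C=O` is crotonaldehyde, a four-carbon aldehyde with a trans carbon-carbon double bond between C3 and C9.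

Two new bonds have to be made, and each joins the azide to the alkene: N7-C3 forms at the nitrogen that bears the aryl group, and N5-C9 forms at the end nitrogen of the chain. No drawn connection has to be broken outright, as every link present in the two reactants remains in the product. N7-N2 drops to a single bond. C3-C9 drops to a single bond as well. The double bond drawn between N2 and N5 in the azide is drawn there in the product too, and the formal charges are gone.

The groups at the reacting atoms are these. N7 carries the para-methylphenyl group, whereas N2 and N5 carry no substituent. C3 carries a methyl group and one hydrogen. C9 carries the aldehyde group and one hydrogen, and the carbon-oxygen double bond of that group stands next to the reacting atoms and takes no part in the bonds that change. The carbon with the methyl group is thus joined to the nitrogen with the aryl group, and the carbon with the aldehyde group to the end nitrogen.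

In the product `Cc1ccc([N:7]2[N:2]=[N:5][C@@H:9](C=O)[C@@H:3]2C)cc1` the atoms lie in one ring, in the sequence N7, N2, N5, C9, C3, and C3 and C9 are now stereocentres, each drawn with a defined configuration. At the saddle point the reacting atoms form a ring of five atoms, and the carbonyl group of the aldehyde lies s-cis to the reacting double bond C3-C9.

At B3LYP-D3(BJ)/def2-SVP in the gas phase: electronic energies, counted from the complex of the two partners; a bond's progress is the share made of its change in Wiberg bond order between the path's two ends. The step has a barrier of 18.8 kcal/mol and a reaction energy of -16.2 kcal/mol. At the saddle point N7-C3 measures 2.00 Å (bond order 0.42) and N5-C9 measures 2.24 Å (bond order 0.32). 38%: so far, on the mean, the two forming bonds have come at the saddle point; over 434 steps of the class, computed alike, the median is 35%, and the middle eight tenths run from 26% to 39%: this step lies at the upper edge of that span, within a point of its end. Of these steps the half with a reaction energy of -21.0 kcal/mol or under has its saddle points at a median of 34%, the other half at 37%: in this class the bonds have come less far at the saddle points of the more downhill steps; this step is of the less downhill half. Its class beside two others computed alike, in the order of their median reaction energies; each gives that median and the median of how far the bonds have come at the saddle points: an intramolecular Diels-Alder reaction, 166 steps: -36.3 kcal/mol, 35%; this step's class, 434 steps: -21.0 kcal/mol, 35%; a [2+2] cycloreversion of a beta-lactone to a ketene and a carbonyl compound, 143 steps: +25.4 kcal/mol, 62%. Within 9 points of the median of this step's class: there lie eight of ten or more of its steps, and so much a next step of the class has to allow for; less far the more downhill that next step is.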